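`C[C:8](C)=[S+:2][O-:4].C[Si](C)(C)[C:5]#[CH:3]>>C[Si](C)(C)[C:5]1=[CH:3][C:8](C)(C)[S:2][O:4]1`

`C[C:8](C)=[S+:2][O-:4].O=[N+]([O-])c1ccc([C:5]#[CH:3])cc1>>C[C:8]1(C)[S:2][O:4][C:5](c2ccc([N+](=O)[O-])cc2)=[CH:3]1`

The two reactions shown share their class: either one, taken from left to right as drawn, is a 1,3-dipolar cycloaddition of a sulfine (a thiocarbonyl oxide) to an alkyne.

Same in the trimethylsilyl member and the 4-nitrophenyl member: the left-hand side holds one sulfine, with two methyl groups on C8, a double bond C8-S2, a formal plus charge on S2 and a formal minus charge on O4. Its partner in each case is a terminal alkyne, with the triple bond C3-C5, a hydrogen on C3 and the varied group on C5.

The right-hand side of each reaction is a single molecule, a five-membered ring running O4, C5, C3, C8, S2 and back to O4. Two bonds form, C8-C3 and O4-C5. C8-S2 drops to a single bond. C3-C5, triple on the left-hand side, is a double bond on the right-hand side. The formal charges on S2 and O4 are gone. No bond breaks outright as drawn.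

The one change between the members is the group on C5. The trimethylsilyl member has a trimethylsilyl group there, attached through silicon; the 4-nitrophenyl member has a 4-nitrophenyl group, attached through a ring carbon. On both sides of each reaction that group sits directly on C5, an atom whose bonds change: on the left-hand side at the alkyne end opposite the hydrogen, on the right-hand side on the ring carbon that carries O4. The nitro group stands away from C5, at the para position of the benzene ring.

For both members the reaction energy is taken between the separate, relaxed molecules of the two sides, right-hand side less left-hand side; the reaction energies compared are electronic ones, from the single level B3LYP-D3(BJ)/def2-SVP; the structures of reactants and products were optimised once, in the gas phase, and both media use them; a difference of 1.0 kcal/mol or less is too close to call; above that, the lower reaction energy is the more negative or less positive one.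

The trimethylsilyl member has a reaction energy of -53.7 kcal/mol in the gas phase, the 4-nitrophenyl member one of -60.3 kcal/mol, so that the 4-nitrophenyl member lies 6.6 kcal/mol lower.

For the reaction energy in a conductor-like polarizable continuum model of toluene the calculation returns -50.9 kcal/mol for the trimethylsilyl member and -57.8 kcal/mol for the 4-nitrophenyl member, so that the 4-nitrophenyl member lies 6.9 kcal/mol lower.

Subtracting the trimethylsilyl member's reaction energy from the 4-nitrophenyl member's gives the energy of a formal exchange: the 4-nitrophenyl member's reaction forwards, the trimethylsilyl member's backwards.

The step from the gas phase to the conductor-like model of toluene changes the reaction energy of the trimethylsilyl member by +2.8 kcal/mol and that of the 4-nitrophenyl member by +2.5 kcal/mol; the difference between the two changes by 0.3 kcal/mol, from -6.6 kcal/mol to -6.9 kcal/mol.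

The count for this class covers 566 pairs built from 461 reactions: by size, reaction energies shift by 2.5 kcal/mol in the median and differences change by 0.3 kcal/mol; eight in ten differences change by no more than 0.5 kcal/mol; a lower member is named in the gas phase in 435 pairs; in the conductor-like model of toluene that member stays lower in 422, gives way in none, and the call is too close in 13; this pair was itself counted.

For one more pair from the class, the difference in the gas phase serves as the estimate in the conductor-like model of toluene, to within 0.5 kcal/mol eight times out of ten; in 422 of the 435 ranked pairs the lower member stays the same; for a single reaction energy the median shift is 2.5 kcal/mol, two times the difference's 0.3 kcal/mol or more; the 0.5 kcal/mol reflects how the differences scatter, not how accurate the continuum model is.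

In this pair the difference changes by 0.3 kcal/mol, within the rule's 0.5 kcal/mol; the 4-nitrophenyl member stays the lower member, in the gas phase and in the conductor-like model of toluene.

How often such an estimate holds was counted on some computed cases of the class; for further cases it may hold less often.

A basis as small as def2-SVP describes oxidised sulfur poorly. B3LYP-D3(BJ)/def2-SVP puts the gas-phase reaction energies too low: on the same geometries ωB97M-V/def2-TZVP gives -41.0 kcal/mol for the trimethylsilyl member and -49.0 kcal/mol for the 4-nitrophenyl member.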